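`C[C:5]1=[C:1](c2ccccc2Cl)[CH2:9]S[CH2:8]1`

How high is the barrier of the reaction drawn below, how far does it vary with the group on C1 over twelve members, and what do the transition states look like?

The bonds to make and to break stand in the reaction as drawn for the 2-chlorophenyl member, `C[C:5]1=[C:1](c2ccccc2Cl)[CH2:9]S[CH2:8]1>>C[c:5]1[c:1](-c2ccccc2Cl)[cH:9]s[cH:8]1.[H][H]`: H9-H8 forms, H9-C9 breaks and C8-H8 breaks. These three bonds are shared by all twelve members, and the same labels serve for each of them. H9 and H8 leave in the same step and depart as one hydrogen molecule. In the drawn structures, C9-C1 and C5-C8 each rise to a double bond, and C1-C5 drops to a single bond.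

The ring of the reactant holds five atoms, one sulfur and four carbons, and the product keeps that ring. C8 and C9 are the two carbons bonded to sulfur. C5 carries a methyl group in every member. What differs is the group on C1, and C1 stands one bond from C9 and two bonds from C8.

As drawn, the twelve groups fall into four sets. Five members carry a substituted phenyl ring: 2-chlorophenyl, 3-chlorophenyl, 3-cyanophenyl, 3,5-difluorophenyl and pentafluorophenyl, `C[C:5]1=[C:1](c2c(F)c(F)c(F)c(F)c2F)[CH2:9]S[CH2:8]1`. The chlorine of 2-chlorophenyl stands on the ring carbon next to the one bonded to C1, whereas the chlorine of 3-chlorophenyl and the cyano group of 3-cyanophenyl stand one carbon along. Two members carry a ring with nitrogen in it, 2-pyridyl, `C[C:5]1=[C:1](c2ccccn2)[CH2:9]S[CH2:8]1`, and 4-pyridyl, `C[C:5]1=[C:1](c2ccncc2)[CH2:9]S[CH2:8]1`. Three join C1 to a saturated carbon: isopropyl, `C[C:5]1=[C:1](C(C)C)[CH2:9]S[CH2:8]1`, cyclopentyl and difluoromethyl. The last two are bromo, `C[C:5]1=[C:1](Br)[CH2:9]S[CH2:8]1`, with the halogen itself on C1, and cyano, `CC1=C(C#N)CSC1`, with a carbon triply bonded to nitrogen.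

What barrier does each member have, and do the members of one set stand together? The setting, unless another is named: electronic energy, ωB97M-V/def2-TZVP//B3LYP-D3(BJ)/def2-SVP, the gas phase, with a barrier measured from the reactant at its lowest located minimum. The opening pair sets a phenyl member beside a saturated one: the barrier in electronic energy above the reactant at its lowest located minimum at ωB97M-V/def2-TZVP//B3LYP-D3(BJ)/def2-SVP in the gas phase for the 2-chlorophenyl member, 64.4 kcal/mol, is higher than that for the isopropyl member, 63.3 kcal/mol. The next pair sets a fluorinated ring beside the halogen on C1: the barrier in electronic energy above the reactant at its lowest located minimum at ωB97M-V/def2-TZVP//B3LYP-D3(BJ)/def2-SVP in the gas phase for the bromo member, 65.0 kcal/mol, is higher than that for the 3,5-difluorophenyl member, 62.7 kcal/mol. Two of the phenyl members then meet each other, and the barrier in electronic energy above the reactant at its lowest located minimum at ωB97M-V/def2-TZVP//B3LYP-D3(BJ)/def2-SVP in the gas phase for the 3-chlorophenyl member, 62.9 kcal/mol, and that for the pentafluorophenyl member, 63.7 kcal/mol, are about the same. A pyridyl ring and the cyano group form the fourth pair: the barrier in electronic energy above the reactant at its lowest located minimum at ωB97M-V/def2-TZVP//B3LYP-D3(BJ)/def2-SVP in the gas phase for the 4-pyridyl member, 62.6 kcal/mol, is lower than that for the cyano member, 64.2 kcal/mol. The other pyridyl member stands beside a saturated carbon bearing two fluorines: the barrier in electronic energy above the reactant at its lowest located minimum at ωB97M-V/def2-TZVP//B3LYP-D3(BJ)/def2-SVP in the gas phase for the 2-pyridyl member, 62.1 kcal/mol, is lower than that for the difluoromethyl member, 64.3 kcal/mol. The remaining pair holds a phenyl ring with a cyano group and the cyclopentyl ring: the barrier in electronic energy above the reactant at its lowest located minimum at ωB97M-V/def2-TZVP//B3LYP-D3(BJ)/def2-SVP in the gas phase for the 3-cyanophenyl member, 62.8 kcal/mol, and that for the cyclopentyl member, 63.6 kcal/mol, are about the same. Over all twelve members the calculation finds a range of 2.9 kcal/mol between the lowest and the highest value of the barrier in electronic energy above the reactant at its lowest located minimum at ωB97M-V/def2-TZVP//B3LYP-D3(BJ)/def2-SVP in the gas phase in the series.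

Which other quantity changes from member to member along with the barrier? Take the reaction energy. The bromo reactant and its products are separated by a reaction energy for the bromo member of 18.0 kcal/mol in electronic energy between the separate, relaxed molecules of the two sides at ωB97M-V/def2-TZVP//B3LYP-D3(BJ)/def2-SVP in the gas phase. The difluoromethyl reactant and its products stand apart by a reaction energy for the difluoromethyl member of 16.3 kcal/mol in electronic energy between the separate, relaxed molecules of the two sides at ωB97M-V/def2-TZVP//B3LYP-D3(BJ)/def2-SVP in the gas phase. Among the ring-bearing groups, the pentafluorophenyl reactant comes with a reaction energy for the pentafluorophenyl member of 17.2 kcal/mol in electronic energy between the separate, relaxed molecules of the two sides at ωB97M-V/def2-TZVP//B3LYP-D3(BJ)/def2-SVP in the gas phase. The 2-pyridyl reactant comes with a reaction energy for the 2-pyridyl member of 15.9 kcal/mol in electronic energy between the separate, relaxed molecules of the two sides at ωB97M-V/def2-TZVP//B3LYP-D3(BJ)/def2-SVP in the gas phase.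

Where on the path does the saddle point stand, and how do its three reacting bonds compare? The bond orders are of Wiberg's kind, in the IAO basis, at B3LYP-D3(BJ)/def2-SVP. The transition state is central in all twelve members. The optimised saddle point of the 2-chlorophenyl member has 1.02 Å for H9-H8 and 1.53 Å for H9-C9 and 1.56 Å for C8-H8 at the transition state of the 2-chlorophenyl member. In that structure, H9-H8 has covered 45% of the way to its product bond order; H9-C9 has covered 52% of the way to its product bond order; C8-H8 has covered 54% of the way to its product bond order. At the transition state of the 2-chlorophenyl member, C8-H8 and H9-C9 are about equally far along.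

Does a member from the saturated set look different at this point? The cyclopentyl member has 1.03 Å for H9-H8 and 1.55 Å for H9-C9 and 1.54 Å for C8-H8 at the transition state of the cyclopentyl member. H9-C9 at the transition state of the cyclopentyl member, 1.55 Å, and C8-H8, 1.54 Å, are about the same. At the transition state of the cyclopentyl member, C8-H8 and H9-C9 are about equally far along.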